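Begin with the rings, and you have a pair of them: a pyrimidinone ring carrying fluorine and a benzene ring, joined by a long tether. Here is the molecule: `c1c(S(CC[CH2:2][C:4](=[O:5])[NH:7][c:3]2c(c[nH]c(=O)n2)F)(=O)=[O:1])cccc1`. Follow the tether from the ring carbon C3. It reaches the amide nitrogen N7, then the carbonyl carbon C4, then a chain of methylene groups starting at C2, and it ends at a sulfonyl sulfur that holds the benzene ring. C3 has the fluorine-bearing carbon on one flank and a ring nitrogen without hydrogen on the opposite flank. The step is a rotation around the bond from carbon to nitrogen in an N-aryl amide. On the nitrogen end of the axis sit H7 and the ring carbon C3; on the carbon end sit O5 and the chain at C2. Both energies and geometries were computed with OrbMol v2 (a neural network potential). What does the drawing leave open? First, which group faces O5 at each end of the motion? H7 and C3 trade places: H7 is on the side of O5 before the turn, C3 after the turn. The torsion angle O5-C4-N7-H7 is about 10° before the turn, 102° at the saddle and about 180° after the turn. The torsion O5-C4-N7-C3 is about -175° before the turn, -79° in the transition state and about 25° after the turn. What happens to the axis itself? C4-N7 passes from 1.40 Å through 1.44 Å at the saddle to 1.40 Å. And does the nitrogen keep its bonds in a plane? The angle sum at N7 goes from 360° before the turn to about 360° in the transition state and to 356° after the turn. Just one of the two paths over the top was followed. Look next at the bonds around the carbon C4. C4-C2 passes from 1.51 Å before the turn to 1.51 Å at the saddle point and to 1.52 Å after the turn. C4-O5 is 1.21 Å before the turn, 1.20 Å in the transition structure and 1.20 Å after the turn. Can the long chain fold back during the motion? Watch the sulfonyl oxygen O1 and the amide hydrogen H7. H7···O1 stands at 2.3 Å in the transition state, against 3.5 Å before the turn and 2.9 Å after the turn. What does all this cost? Gas-phase electronic energy is meant, measured from the starting form. Reaching the saddle point takes a barrier of 8.9 kcal/mol. The path was traced from one starting conformer. Counted from the start, the final form is 3.3 kcal/mol higher. From there you meet a return barrier of 5.6 kcal/mol. Keep in mind where these energies come from. OrbMol v2 imitates ωB97M-V with def2-TZVPD.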